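Five atoms make up the ring at the saddle point of this step, and the drawn reaction tells you which five: `[CH2:5]=[S+:2][O-:1].c1cncc(C[C:4]#[CH:8])c1>>c1cncc(C[C:4]2=[CH:8][CH2:5][S:2][O:1]2)c1`. Going round from the oxygen, they are O1, S2, C5, C8 and C4, and then back to O1. As drawn, from left to right, this step is a 1,3-dipolar cycloaddition of a sulfine (a thiocarbonyl oxide) to an alkyne.

One molecule on the left is a chain of three atoms: the methylene carbon C5 doubly bonded to S2, with O1 bonded to the sulfur. S2 carries the formal plus charge and O1 the formal minus. The other molecule is a terminal alkyne. C8 is the end carbon with its hydrogen, and C4 carries the methylene link to the pyridine ring. Reading across to the product, two new bonds are needed: C5-C8 forms and O1-C4 forms. C5-S2 drops to a single bond. C8-C4, a triple bond on the left, stands as a double bond on the right. The pyridine ring and its methylene link are drawn alike on both sides. The product carries a five-membered ring of oxygen, sulfur and three carbons.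

Two plain questions come next. How high is the barrier to this step? And how far does that number differ from one level to another?

The saddle point and the minima on both sides were optimised at B3LYP-D3(BJ)/def2-SVP, and every other level here is a single point on those geometries. The level is B3LYP-D3(BJ)/def2-SVP in the gas phase, the energies are given in electronic energy and a barrier is counted from the separated molecules, unless something else is named.

I take the shifts before the barriers themselves. For this saddle point, in electronic energy in the gas phase, the change from B3LYP-D3(BJ)/def2-SVP to B3LYP/6-31G(d)//B3LYP-D3(BJ)/def2-SVP raises the barrier, counted from the separated molecules, by 4.8 kcal/mol. Taking the next level, in electronic energy in the gas phase, the change from B3LYP-D3(BJ)/def2-SVP to M06-2X/6-311+G(d,p)//B3LYP-D3(BJ)/def2-SVP raises the barrier, counted from the separated molecules, by 4.6 kcal/mol. Three single points remain, and their names differ in the basis set alone. Taking them in turn, in electronic energy in the gas phase, the change from B3LYP-D3(BJ)/def2-SVP to ωB97X-D/def2-SVP//B3LYP-D3(BJ)/def2-SVP raises the barrier, counted from the separated molecules, by 5.0 kcal/mol. Next, in electronic energy in the gas phase, the change from B3LYP-D3(BJ)/def2-SVP to ωB97X-D/6-311+G(d,p)//B3LYP-D3(BJ)/def2-SVP raises the barrier, counted from the separated molecules, by 6.4 kcal/mol. And for the last of the three, in electronic energy in the gas phase, the change from B3LYP-D3(BJ)/def2-SVP to ωB97X-D/def2-TZVP//B3LYP-D3(BJ)/def2-SVP raises the barrier, counted from the separated molecules, by 11.6 kcal/mol.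

Now the barriers, in the same order. The geometry's own level carries a 10.4 kcal/mol barrier at B3LYP-D3(BJ)/def2-SVP in the gas phase, in electronic energy, above the separated molecules. Next stands a 15.2 kcal/mol barrier at B3LYP/6-31G(d)//B3LYP-D3(BJ)/def2-SVP in the gas phase, in electronic energy, above the separated molecules. After that comes a 15.0 kcal/mol barrier at M06-2X/6-311+G(d,p)//B3LYP-D3(BJ)/def2-SVP in the gas phase, in electronic energy, above the separated molecules. The remaining three start with a 15.4 kcal/mol barrier at ωB97X-D/def2-SVP//B3LYP-D3(BJ)/def2-SVP in the gas phase, in electronic energy, above the separated molecules. Then comes a 16.8 kcal/mol barrier at ωB97X-D/6-311+G(d,p)//B3LYP-D3(BJ)/def2-SVP in the gas phase, in electronic energy, above the separated molecules. The last entry is a 22.0 kcal/mol barrier at ωB97X-D/def2-TZVP//B3LYP-D3(BJ)/def2-SVP in the gas phase, in electronic energy, above the separated molecules.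

What about the whole step, from the left side of the drawing to the right? The geometry's own level carries a reaction energy of -68.0 kcal/mol at B3LYP-D3(BJ)/def2-SVP in the gas phase, in electronic energy, between the separate, relaxed molecules of the two sides. Next stands a reaction energy of -61.7 kcal/mol at B3LYP/6-31G(d)//B3LYP-D3(BJ)/def2-SVP in the gas phase, in electronic energy, between the separate, relaxed molecules of the two sides. After that comes a reaction energy of -65.1 kcal/mol at M06-2X/6-311+G(d,p)//B3LYP-D3(BJ)/def2-SVP in the gas phase, in electronic energy, between the separate, relaxed molecules of the two sides. The remaining three start with a reaction energy of -71.7 kcal/mol at ωB97X-D/def2-SVP//B3LYP-D3(BJ)/def2-SVP in the gas phase, in electronic energy, between the separate, relaxed molecules of the two sides. Then comes a reaction energy of -63.3 kcal/mol at ωB97X-D/6-311+G(d,p)//B3LYP-D3(BJ)/def2-SVP in the gas phase, in electronic energy, between the separate, relaxed molecules of the two sides. The last entry is a reaction energy of -52.8 kcal/mol at ωB97X-D/def2-TZVP//B3LYP-D3(BJ)/def2-SVP in the gas phase, in electronic energy, between the separate, relaxed molecules of the two sides.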